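`COc1cccc([C:1]2=[CH:8][C@H:5](C)[S:9](=O)(=O)[CH2:2]2)c1`

In the reactant a five-membered ring holds the sulfonyl group, whose sulfur S9 carries two oxygens and is bonded to two ring carbons, C5 and C2. C5 bears a methyl group and a hydrogen, and C2 is a methylene. The remaining ring atoms are C1 and C8, joined by the ring's double bond; C1 carries the methoxyphenyl group, and C8 carries a hydrogen and links that double bond to C5. The reaction as drawn is `COc1cccc([C:1]2=[CH:8][C@H:5](C)[S:9](=O)(=O)[CH2:2]2)c1>>COc1cccc([C:1](/[CH:8]=[CH:5]\C)=[CH2:2])c1.O=[S:9]=O`. The step drawn here, read from left to right, is a cheletropic loss of sulfur dioxide from a 3-sulfolene to a diene. Two bonds break: C5-S9 and C2-S9, and the sulfur departs with its two oxygens as a separate molecule. C5-C8 rises to a double bond, C1-C2 rises to a double bond, and C8-C1 drops to a single bond. An open chain of four carbons remains, C2, C1, C8 and C5, with the methyl group on one end and the methoxyphenyl group on C1.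

Between these two ends lies a saddle point, and its height raises several questions. How high is it? How much does that number change from one kind of energy to the next? What does the standard state do to it? Energies are given in electronic energy at ωB97M-V/def2-TZVP//B3LYP-D3(BJ)/def2-SVP in the gas phase, unless something else is named, and a barrier is counted from the reactant at its lowest located minimum. The step has to cross a 37.9 kcal/mol barrier in electronic energy above the reactant at its lowest located minimum at ωB97M-V/def2-TZVP//B3LYP-D3(BJ)/def2-SVP in the gas phase.

Zero-point energy is the next kind in line. With it, the step has a 35.8 kcal/mol barrier in electronic energy with zero-point energy above the reactant at its lowest located minimum at ωB97M-V/def2-TZVP//B3LYP-D3(BJ)/def2-SVP in the gas phase. For the next kind in line, the calculation finds a 36.2 kcal/mol barrier in enthalpy above the reactant at its lowest located minimum at ωB97M-V/def2-TZVP//B3LYP-D3(BJ)/def2-SVP in the gas phase. Free energy with every vibration treated as harmonic is the following kind. Here the step faces a 35.4 kcal/mol barrier in free energy (harmonic, 1 atm) above the reactant at its lowest located minimum at ωB97M-V/def2-TZVP//B3LYP-D3(BJ)/def2-SVP in the gas phase. The treatment of the low modes is the next thing to change. The saddle point then stands at a 35.3 kcal/mol barrier in free energy (low modes after Grimme, 1 atm) above the reactant at its lowest located minimum at ωB97M-V/def2-TZVP//B3LYP-D3(BJ)/def2-SVP in the gas phase.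

One choice remains. The standard state of a free energy names the reference to which every species is referred: a dissolved species is counted at a fixed concentration, a gas at a fixed pressure. With the concentration reference and harmonic vibrations, the step has a 35.4 kcal/mol barrier in free energy (harmonic, 1 M) above the reactant at its lowest located minimum at ωB97M-V/def2-TZVP//B3LYP-D3(BJ)/def2-SVP in the gas phase. With the same reference and the low modes treated as before, the computed value is a 35.3 kcal/mol barrier in free energy (low modes after Grimme, 1 M) above the reactant at its lowest located minimum at ωB97M-V/def2-TZVP//B3LYP-D3(BJ)/def2-SVP in the gas phase.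

Where does the step lead? Its path ends at the open chain and the departed sulfur dioxide. For the two ends of the path, the calculation arrives at a reaction energy in electronic energy between the minima at the two ends of the path at ωB97M-V/def2-TZVP//B3LYP-D3(BJ)/def2-SVP in the gas phase that comes to 17.1 kcal/mol. The geometry method, applied to the same two ends, yields a reaction energy in electronic energy between the minima at the two ends of the path at B3LYP-D3(BJ)/def2-SVP in the gas phase that comes to 3.2 kcal/mol.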